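In `C=CC[N+:9](=[CH2:4])[O-:5]`, N9 bears a formal positive charge and O5 a formal negative one; N9 also carries an allyl group and a double bond to the methylene carbon C4. In `CS(=O)(=O)[C:6](C)=[CH2:1]`, the alkene carbon C6 bears a methyl group and the methylsulfonyl group, whereas C1, at the other end of the double bond, is an unsubstituted methylene end. The product as drawn is `C=CC[N:9]1[CH2:4][CH2:1][C@:6](C)(S(C)(=O)=O)[O:5]1`. As drawn, from left to right, this step is a 1,3-dipolar cycloaddition of a nitrone to an alkene.

Two bonds form, C4-C1 and O5-C6, and with N9 they close a ring of five atoms: N9, C4, C1, C6 and O5. C4-N9 drops to a single bond, and C1-C6 drops to a single bond. The formal charges on N9 and O5 are gone in the drawing of the product. As drawn, C4 joins the unsubstituted end C1, and O5 joins C6, the carbon that bears the methyl and methylsulfonyl groups. The allyl group remains on N9, its own double bond drawn alike on both sides, and the methylsulfonyl group stays on C6.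

The transition state treated in this discussion is the exo one, with the methylsulfonyl group as the reference, and its reacting atoms form a ring of five atoms. The drawings leave the energies open, and what follows comes from the calculation. Throughout, the level is B3LYP-D3(BJ)/def2-SVP in the gas phase, the energies are given in electronic energy and a barrier is counted from the complex of the two partners, unless something else is named. Likewise, bond orders are Wiberg bond orders in the IAO basis.

The atoms to watch are C4 and C1, and O5 and C6. In the calculation, 3% of the way along the stretch of the path in which the bonds change, the electronic energy at B3LYP-D3(BJ)/def2-SVP in the gas phase lies 4.2 kcal/mol above the complex of the two partners; C4-C1 measures 2.71 Å (bond order 0.07), O5-C6 measures 2.53 Å (0.06).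

Where does the transition state lie? The transition state comes at 46% of the stretch of the path in which the bonds change.

How high is that saddle point? The calculation assigns it a 12.9 kcal/mol barrier at B3LYP-D3(BJ)/def2-SVP in the gas phase, in electronic energy, above the complex of the two partners. Beside it stands a 16.5 kcal/mol barrier at ωB97M-V/def2-TZVP//B3LYP-D3(BJ)/def2-SVP in the gas phase, in electronic energy, above the complex of the two partners.

How far have the two forming bonds come at the transition state? At the transition state the two forming bonds stand, on average, at 38% of their change in bond order; under 40% counts as early and over 60% as late, so it is early; the per cent of the stretch measures something else, the place on the way. The path has a single stage.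

The same two bonds can be read once more, C4-C1 and O5-C6. On the computed path, 96% of the way along the stretch of the path in which the bonds change, the electronic energy at B3LYP-D3(BJ)/def2-SVP in the gas phase lies 16.4 kcal/mol below the complex of the two partners; C4-C1 measures 1.56 Å (bond order 0.97), O5-C6 measures 1.59 Å (0.85).

From the point at 96% of that stretch the energy has 9.1 kcal/mol yet to fall to the minimum at the product end of the path. The calculation gives a reaction energy of -25.5 kcal/mol at B3LYP-D3(BJ)/def2-SVP in the gas phase, in electronic energy, between the minima at the two ends of the path.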